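What stands on the reacting atoms? The reaction as drawn is `CC[C:8]([CH:7]=[CH2:6])=[CH2:4].c1coc(C[CH:9]=[O:2])c1>>CC[C:8]1=[CH:7][CH2:6][C@@H:9](Cc2ccco2)[O:2][CH2:4]1`. C8 carries an ethyl group and is bonded to C7 and to the methylene end C4, with a double bond between C8 and C4. C7 carries only hydrogen and is doubly bonded to the other methylene end, C6. C9 is the aldehyde carbon, doubly bonded to O2, and its one carbon substituent is a methylene group leading to a furan ring. The step drawn here, read from left to right, is a hetero-Diels-Alder reaction of a diene with a heterodienophile.

What has to change? C6-C9 forms and C4-O2 forms, so a ring of six atoms closes in the product. C7-C8 rises to a double bond. C6-C7 drops to a single bond, C8-C4 drops to a single bond, and C9-O2 drops to a single bond.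

What could be asked of the structures alone? The forecaster reasoned that trading three pi bonds for two sigma bonds and one new pi bond should release energy. It reasoned that the release should fall short of an all-carbon case, because the new carbon-oxygen sigma bond would only partly repay the strong carbonyl pi bond. The forecaster judged the aldehyde a poor partner, because its lowest unoccupied orbital should stay weakly lowered without a Lewis acid. The forecaster thought the alkyl group would activate the diene only mildly. It expected the climb to exceed that of a carbon-carbon pairing with an activated partner.

Any number needs its terms. Unless the sentence names something else, read every energy as electronic energy at ωB97M-V/def2-TZVP on geometries from B3LYP-D3(BJ)/def2-SVP in the gas phase and every barrier as measured from the separated molecules. This step's numbers are for its exo transition state, which lies above the endo one.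

How high is the climb, then? The calculation finds a barrier of 25.8 kcal/mol in electronic energy above the separated molecules at ωB97M-V/def2-TZVP//B3LYP-D3(BJ)/def2-SVP in the gas phase. The blind forecast of 30.0 kcal/mol for the barrier in electronic energy above the separated molecules at ωB97M-V/def2-TZVP//B3LYP-D3(BJ)/def2-SVP in the gas phase lies 4.2 kcal/mol over the calculated value.

How firmly does that figure depend on the method? Level after level on the same structures (the saddle point and the minima on both sides, from B3LYP-D3(BJ)/def2-SVP), the barrier in electronic energy above the separated molecules in the gas phase reads 20.0 kcal/mol at B3LYP-D3(BJ)/def2-SVP, 26.1 kcal/mol at M06-2X/def2-TZVP, 18.5 kcal/mol at PBE0-D3(BJ)/def2-SVP, 23.8 kcal/mol at ωB97X-D/def2-SVP and 25.8 kcal/mol at ωB97M-V/def2-TZVP. What does each reading shift, counted from the level that supplied the geometries? Set against B3LYP-D3(BJ)/def2-SVP, M06-2X/def2-TZVP//B3LYP-D3(BJ)/def2-SVP raises the barrier, counted from the separated molecules, by 6.1 kcal/mol; both barriers are in electronic energy in the gas phase. The next comparison runs the same way: set against B3LYP-D3(BJ)/def2-SVP, ωB97X-D/def2-SVP//B3LYP-D3(BJ)/def2-SVP raises the barrier, counted from the separated molecules, by 3.8 kcal/mol; both barriers are in electronic energy in the gas phase. The third goes in the opposite sense: set against B3LYP-D3(BJ)/def2-SVP, PBE0-D3(BJ)/def2-SVP//B3LYP-D3(BJ)/def2-SVP lowers the barrier, counted from the separated molecules, by 1.5 kcal/mol; both barriers are in electronic energy in the gas phase.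

Does a surrounding medium change the climb? The barrier, counted from the separated molecules, rises by 1.3 kcal/mol on the way from the gas phase into a conductor-like polarizable continuum model of acetonitrile, at B3LYP-D3(BJ)/def2-SVP, in electronic energy. A second continuum treatment gives its own reading: the barrier, counted from the separated molecules, rises by 1.2 kcal/mol on the way from the gas phase into the SMD (solvation model based on density) continuum model of acetonitrile, at B3LYP-D3(BJ)/def2-SVP, in electronic energy. Turning to the other solvent, the barrier, counted from the separated molecules, moves by 0.7 kcal/mol on the way from the gas phase into a conductor-like polarizable continuum model of toluene, at B3LYP-D3(BJ)/def2-SVP, in electronic energy: the two values count as about the same. Last of the four, the barrier, counted from the separated molecules, moves by 0.7 kcal/mol on the way from the gas phase into the SMD (solvation model based on density) continuum model of toluene, at B3LYP-D3(BJ)/def2-SVP, in electronic energy: the two values count as about the same.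

Where does the step lead? The path ends at a reaction energy that comes to -25.8 kcal/mol in electronic energy between the minima at the two ends of the path at ωB97M-V/def2-TZVP//B3LYP-D3(BJ)/def2-SVP in the gas phase. A second reading gives a reaction energy that comes to -24.0 kcal/mol in electronic energy between the minima at the two ends of the path at B3LYP-D3(BJ)/def2-SVP in the gas phase. The third figure is a reaction energy that comes to -29.5 kcal/mol in electronic energy between the separate, relaxed molecules of the two sides at ωB97M-V/def2-TZVP//B3LYP-D3(BJ)/def2-SVP in the gas phase. The blind forecast of -20.0 kcal/mol for the reaction energy in electronic energy between the separate, relaxed molecules of the two sides at ωB97M-V/def2-TZVP//B3LYP-D3(BJ)/def2-SVP in the gas phase lies 9.5 kcal/mol over the calculated value.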